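Let us begin with the drawn structures on the board: `c1(N)nc2c(cc(/C(c3ccc(cc3)OC(F)(F)F)=C/[C:1]#[CH:6])cc2)n1S(=O)(C(C)C)=O.c1(ccc([N:3]=[N+:9]=[N-:4])cc1)OC>>c1(OC)ccc(cc1)-[n:3]1[c:1]([cH:6][n:4][n:9]1)/C=C(\c1ccc(OC(F)(F)F)cc1)c1ccc2c(c1)n(S(=O)(C(C)C)=O)c(n2)N`. Read left to right, the step is a cycloaddition of an azide to a terminal alkyne that gives the 1,5-triazole. We read the left side slowly. The substrate carries its triple bond between C1 and C6. C6 bears the terminal hydrogen, and C1 bears the alkenyl group with its two aryl rings. In the anisyl azide, N3 stands on the anisyl ring, N9 is the central nitrogen and N4 is the terminal one. Now the right side. C6-N4 is a new bond and C1-N3 is a new bond, and the triazole ring carries the anisyl group on N3 and the alkenyl group on C1.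

Before we look at any number, we hear the forecast. The forecaster was given the structures, the changing bonds, the method and what was asked, but no number. The forecaster reasoned that the azide would have to bend and the alkyne would have to distort before much bonding is repaid. It expected conjugation of the alkyne with the diaryl-substituted alkene to help a little. It thought that the anisyl group would make the azide somewhat more nucleophilic. It expected the large alkenyl group on C1 to offset part of that gain. The forecaster reasoned that the attraction between the two large partners would be partly lost at the saddle point, and that this would raise the barrier. For the geometry, the forecaster expected the bond from N4 to the bare terminal carbon C6 to meet no resistance. That bond should be the shorter of the two at the transition state. It reasoned that C1-N3 would join two substituted atoms and that the anisyl ring would press against the alkenyl group; that bond should be the longer.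

Now we ask how high the climb is. Barriers count from the partners' complex, in gas-phase electronic energy. The origin of both energies and geometries is OrbMol v2, a neural network potential. The potential aims to copy ωB97M-V with def2-TZVPD. Energies and geometries both include a correction from a small network taught on like steps at the potential's target DFT level. For this step we write down a 25.2 kcal/mol barrier. The blind forecast of 22.0 kcal/mol for the barrier came out 3.2 kcal/mol too low. Beside it on the board goes the step as a whole, with a -64.7 kcal/mol reaction energy from the first minimum to the last. Just one starting conformer and arrangement of the partners was followed.

Next we look inside the saddle point. GFN2-xTB provided charges and Wiberg bond orders. Within the two reacting units we read a bond order of 2.49 for C6-C1 in the transition state, a bond order of 1.45 for N3-N9 and a bond order of 2.04 for N9-N4. Between the units we find a bond order of 0.32 for C6-N4 and a bond order of 0.20 for C1-N3. As for the partners, the substrate has given up electron density at the transition state, and the anisyl azide has taken up electron density at the saddle point.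

Then we draw the closed ring, which has C6-N4 at 1.35 Å at the end of the path and a C1-N3 distance of 1.36 Å at the path's end. Finally we mark the two distances on the saddle point itself. The terminal carbon and the terminal nitrogen stand at a C6-N4 distance of 2.06 Å in the transition state. The forecast of 2.02 Å for C6-N4 lay 0.04 Å too short. The other pair of atoms shows a C1-N3 distance of 2.22 Å at the transition state. The guess of 2.22 Å for C1-N3 was right to the printed digit.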